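Bonds to make and break in `C[C:5]([CH3:4])=[CH:2][CH-:6][N+:1]#[C:3]C(F)(F)F>>C[C:5](=[CH2:4])/[CH:2]=[CH:6]\[N:1]=[CH:3]\C(F)(F)F`: H4-C3 forms, H4-C4 breaks. As drawn, from left to right, this step is a [1,6] shift of hydrogen from a methyl group, cis to the dipole on the far carbon of the vinyl group, to the nitrile carbon of a C-vinyl nitrile ylide, giving a 2-azatriene. Start with the ylide. C6 carries the formal negative charge and one hydrogen, N1 carries the formal positive charge, and N1 is triple-bonded to C3. C3 holds a trifluoromethyl group and has no hydrogen. H4 starts on C4, one of the two methyl carbons on C5, and C5 is double-bonded to C2. Reading along the chain gives C4, C5, C2, C6, N1 and C3, six atoms, with H4 passing from one end to the other. Now the product. C4-C5 rises to a double bond, and C4 is a methylene end with two hydrogens. C5-C2 drops to a single bond. C2-C6 rises to a double bond. The formal charges on C6 and N1 are gone in this structure. C3 now carries the former H4, and the triple bond of the ylide appears as a double bond between C3 and N1. The zero of every barrier is the reactant at its lowest located minimum; no structure was relaxed in a solvent model: each such model acts on the gas-phase geometries as they are; one level serves throughout, B3LYP-D3(BJ)/def2-SVP, and the energies are electronic. The barrier of this step is 16.2 kcal/mol in a conductor-like polarizable continuum model of acetonitrile, 16.8 kcal/mol in the SMD (solvation model based on density) continuum model of acetonitrile, a shift of +0.6 kcal/mol with the change of model. Across the 166 steps counted in this class, this change of model moves the barrier by +0.6 kcal/mol in the median; +0.5 kcal/mol to +0.8 kcal/mol covers eight of ten steps; this step, itself counted, lies within that span. Should a further step of the class come up, add 0.6 kcal/mol to its barrier in the conductor-like model of acetonitrile to estimate the one in the SMD model of acetonitrile; that estimate has a margin of 0.2 kcal/mol (so far does the span reach from its median); the margin is as wide as the shift scatters in the class and says nothing of a model's accuracy. For the step at hand, 16.2 kcal/mol plus 0.6 kcal/mol gives 16.8 kcal/mol, the very value computed in the SMD model of acetonitrile, to the tenth; without the 0.6 kcal/mol of the rule the gap is 0.6 kcal/mol.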